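`CC/[N:2]=[C:7](C)/[CH:3]=[C:8](/C)[O:9][C:5](C)=O>>CC[N:2](/[C:7](C)=[CH:3]\[C:8](C)=[O:9])[C:5](C)=O`

`C[C:5](=O)[O:9]/[C:8](C)=[CH:3]\[C:7](C)=[N:2]\c1ccoc1>>C[C:5](=O)[N:2](c1ccoc1)/[C:7](C)=[CH:3]\[C:8](C)=[O:9]`

As drawn, from left to right, either reaction is a 1,5-shift of an acyl group from oxygen to nitrogen.

The two reactants differ at one place: the group on N2 is an ethyl group in the ethyl member and a 3-furyl group in the 3-furyl member. The 3-furyl group is a five-membered ring of four carbons and one oxygen, attached through a ring carbon that is separated from the ring oxygen by one carbon. The rest of the drawing is common to both. Each reactant is an imine joined to an enol acetate: N2 is doubly bonded to C7, C7 carries a methyl group and is singly bonded to C3, C3 bears one hydrogen and is doubly bonded to C8, and C8 carries another methyl group and O9. O9 is bonded to the acetyl carbon C5. In both members C5 changes its partner from O9 to N2: N2-C5 forms and O9-C5 breaks. Along the chain, N2-C7 drops to a single bond, C7-C3 rises to a double bond, C3-C8 drops to a single bond and C8-O9 rises to a double bond. The varied group stands directly on N2, the atom that gains the bond to C5, and its own bond to N2 is drawn alike on both sides. The products are amides: N2 carries the acetyl group, the varied group and the alkenyl carbon C7, and the chain ends at C8 in a methyl ketone with O9 as its carbonyl oxygen.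

Both members' barriers are counted from the reactant at its lowest located minimum; a gap is called only where it is larger than 1.0 kcal/mol; all barriers here are electronic energies in the gas phase; the energies at both levels rest on the geometries optimised at B3LYP-D3(BJ)/def2-SVP. At B3LYP-D3(BJ)/def2-SVP the barrier is 5.4 kcal/mol for the ethyl member and 7.2 kcal/mol for the 3-furyl member: the ethyl member has the lower barrier, by 1.8 kcal/mol. The ethyl member comes to a barrier of 7.9 kcal/mol at ωB97M-V/def2-TZVP, the 3-furyl member to one of 8.1 kcal/mol: 0.2 kcal/mol apart, and so too close to call. Going from B3LYP-D3(BJ)/def2-SVP to ωB97M-V/def2-TZVP, the barrier of the ethyl member moves by +2.5 kcal/mol, that of the 3-furyl member by +0.9 kcal/mol; the gap, the 3-furyl member's barrier less the ethyl member's, goes from +1.8 kcal/mol to +0.2 kcal/mol: a move of 1.6 kcal/mol. Taking the counted pairs of the class together, 151 pairs of 137 reactions, a gap moves by 0.5 kcal/mol in the median where a barrier moves by 2.8 kcal/mol (sizes alone), and by 1.2 kcal/mol or less in eight pairs of ten; 92 of the pairs have a gap that is called at B3LYP-D3(BJ)/def2-SVP: at ωB97M-V/def2-TZVP the order is kept in 84 of these, turned round in none and too close to call in 8; the class's count takes in this pair too. Should a further pair of this class come up, the gap at ωB97M-V/def2-TZVP is usually found within 1.2 kcal/mol of the gap at B3LYP-D3(BJ)/def2-SVP; against a gap's 0.5 kcal/mol, a barrier's own median move is 2.8 kcal/mol: twice as much or more; these numbers leave aside how near either level comes to the truth. This pair's own move of the gap, 1.6 kcal/mol, lies beyond the 1.2 kcal/mol that covers eight cases of ten; the pair's order, called at B3LYP-D3(BJ)/def2-SVP, comes too close to call at ωB97M-V/def2-TZVP.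

How often such an estimate holds was counted on some computed cases of the class; for further cases it may hold less often.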